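Look at the reactant, `C[C:1](O)([N:6]=[O:4])[C:8](=O)O`: C1 carries a methyl group, a hydroxyl group, a nitroso group through N6 and a carboxylic acid group through C8, and it carries no hydrogen. The nitroso group has N6 joined to O4 by a double bond, and N6 bears no further group. The product of the step is `C/[C:1](O)=[N+:6](/[O-:4])[C:8](=O)O`. In this step, as in every member of its class, a carbon-nitrogen bond forms, a carbon-carbon bond breaks, a carbon-nitrogen single bond becomes a double bond and a nitrogen-oxygen double bond becomes a single bond; the members are steps that start from one molecule, all from a public data set and recomputed here. The sorting looks at the changing bonds and at which of them share an atom, at nothing beyond in the molecule; the members hold up to 8 non-hydrogen atoms. Which atoms take part here? The carboxylic acid carbon C8 starts on C1 and ends on N6: C1-C8 breaks and C8-N6 forms. And the nitrogen? C1-N6 rises to a double bond, and N6-O4 drops to a single bond. Where do the charges stand? The reactant as drawn has no formal charge anywhere. What is new in the product? C1 now bears a double bond to N6 in place of its bond to C8; N6 bears C8 and a positive formal charge; O4 bears a negative formal charge. What shape do the reacting atoms take at the saddle point? Three of the four labelled atoms form a ring there, and the other labelled atom lies outside it. Both barriers count from the minimum at the reactant end of the path, at B3LYP-D3(BJ)/def2-SVP in the gas phase, with geometries and harmonic frequencies of that level; in this class one molecule passes through the saddle point. At absolute zero the vibrations still hold energy, the zero-point energy; its change up to the saddle point corrects the electronic barrier. This step has an electronic barrier of 39.5 kcal/mol; with zero-point energy it stands at 38.5 kcal/mol: a correction of -1.0 kcal/mol. 31 steps counted for the class: a median correction of -1.7 kcal/mol, four in five between -2.4 kcal/mol and -1.0 kcal/mol; this step's correction lies at the upper end of that range. On a further step of the class take 1.7 kcal/mol off the electronic barrier and keep a margin of 0.7 kcal/mol: that held in at least four of five counted steps. 39.5 kcal/mol less 1.7 kcal/mol leaves 37.8 kcal/mol; computed: 38.5 kcal/mol; the gap, 0.7 kcal/mol, lies inside the margin.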